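How high is the barrier when this nitrile sulfide adds to a vinyl sulfide, and how far does that figure depend on the surroundings?

Start with the groups on the atoms that react. One partner is `FC(F)(F)[C:7]#[N+:1][S-:4]`, a nitrile sulfide. It is a chain of three atoms, C7, N1 and S4, with a trifluoromethyl group on C7 and no group at all on S4. The carbon-nitrogen link is drawn as a triple bond, N1 bears a formal plus charge and S4 bears a formal minus charge. The other partner is `CS[CH:8]=[CH2:5]`, methyl vinyl sulfide. Its carbon-carbon double bond has a methylthio group and one hydrogen on C8, and C5 is a methylene end with two hydrogens.

Now look at the ends. The chain has two, C7 and S4, and the double bond has two, C5 and C8. The product, `CS[C@@H:8]1[S:4][N:1]=[C:7](C(F)(F)F)[CH2:5]1`, shows which end meets which: C7 is joined to C5, and S4 is joined to C8. Each partner keeps its own skeleton, so a five-membered ring closes. Walk round it and you pass S4, N1, C7, C5 and C8. The trifluoromethyl group stays on C7, which now has a double bond to N1 and a single bond to the methylene carbon C5. The methylthio group stays on C8, so C8 carries two sulfur atoms, one in the ring and one outside it, and it has become a stereocentre. The product bears no formal charges.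

All of this passes through one saddle point. What is the height of that saddle point?

No structure was relaxed in a solvent: each number there rests on single points at the gas-phase geometries and is set against the gas phase; energies are electronic, at B3LYP-D3(BJ)/def2-SVP, the barrier counted from the complex of the two partners; 0.5 kcal/mol or less counts as about the same. The calculation finds for this step a barrier of 3.6 kcal/mol in the gas phase. In the conductor-like model acetonitrile lowers the barrier by 0.4 kcal/mol and toluene lowers it by 0.2 kcal/mol: both count as about the same as in the gas phase. In SMD acetonitrile lowers the barrier by 0.4 kcal/mol and toluene leaves it unchanged to the tenth of a kcal/mol: both count as about the same as in the gas phase. For each solvent the two continuum models, the conductor-like one and SMD, give barriers within 0.5 kcal/mol of each other. By charge is meant the IAO charge. The labelled atoms are C7, N1 and S4 of the chain and C5 and C8 of the double bond: C7-C5 and S4-C8 form, C7-N1 drops to a double bond, and C5-C8 drops to a single bond. Signs aside, the labelled atoms bear about as much charge at the transition state as at the reactant end of the path. Of every 100 steps computed alike whose labelled atoms bear about as much charge, signs aside, at the transition state, acetonitrile in the conductor-like model lowers the barrier in 47, leaves it about the same in 35 and raises it in 18: this step is one of the 35 with about the same barrier; in SMD acetonitrile leaves this step's barrier about the same.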